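`O=C(O)[CH:7](C[CH:3]=[O:1])[OH:6]`

As drawn, C7 bears a hydroxyl group through O6, the hydrogen H7 and a carboxylic acid group, and a methylene group joins it to C3, the carbon of an aldehyde group whose oxygen is O1. The hydroxyl hydrogen on O6 is H6. The step under discussion is `O=C(O)[CH:7](C[CH:3]=[O:1])[OH:6]>>O=C(O)[C:7](C[CH2:3][OH:1])=[O:6]`. Read from the two sides, C3-H7 and O1-H6 form while C7-H7 and O6-H6 break; C7-O6 rises to a double bond and C3-O1 drops to a single bond. H7 passes from C7 to C3, and H6 passes from O6 to O1. At the transition state the reacting atoms form a ring of six atoms.

The forecaster reasoned that the transfer of H7 as a hydride would be the hard part of the step. It expected the acid group on C7 to make C7-H7 reluctant to release hydride. It reasoned that a hydride bridging two carbons with poor orbital overlap would fix the height of the barrier. The forecaster expected the change at C7-H7 to come before the change at O1-H6. It reasoned that O1 would turn basic only as hydride built negative charge there, and that O1 would then pull H6 off O6. The forecaster pictured a path in two stages. It expected the transition state to sit midway between the two ends.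

The path can now be followed from the reactant end. Barriers are counted from the minimum at the reactant end of the path; unless something else is named they are given in electronic energy, in the gas phase, at B3LYP-D3(BJ)/def2-SVP. The bond orders are of Wiberg's kind, in the IAO basis and the charges are IAO charges. The atoms to watch on the way are H7 and H6: at 3% of the stretch of the path in which the bonds change the electronic energy at B3LYP-D3(BJ)/def2-SVP in the gas phase is 20.5 kcal/mol above the minimum at the reactant end of the path, with C3-H7 at 2.05 Å (bond order 0.02), O1-H6 at 1.74 Å (0.09), C7-H7 at 1.11 Å (0.85), O6-H6 at 0.98 Å (0.77).

Where does the transition state lie? The transition state lies at 53% of the stretch of the path in which the bonds change. The blind forecast that the transition state would be central holds: judged by how far the bond changes have come at the transition state, 48% on average (under 40% early, over 60% late), the transition state is central; the per cent of the stretch says where it lies on the way, which is another measure. The same pair, H7 and H6, gives the geometry of that saddle point: at 53% of the stretch of the path in which the bonds change the electronic energy at B3LYP-D3(BJ)/def2-SVP in the gas phase is 56.5 kcal/mol above the minimum at the reactant end of the path, with C3-H7 at 1.43 Å (bond order 0.46), O1-H6 at 1.30 Å (0.36), C7-H7 at 1.56 Å (0.35), O6-H6 at 1.15 Å (0.50). At 53% of that stretch the path is not yet at its end: the energy there lies 55.3 kcal/mol above the minimum at the product end of the path. The step comes with a 1.2 kcal/mol reaction energy in electronic energy between the minima at the two ends of the path at B3LYP-D3(BJ)/def2-SVP in the gas phase.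

How high is the climb? The calculation gives a barrier of 60.5 kcal/mol in electronic energy above the minimum at the reactant end of the path at ωB97M-V/def2-TZVP//B3LYP-D3(BJ)/def2-SVP in the gas phase. The path's own profile has a barrier of 56.5 kcal/mol in electronic energy above the minimum at the reactant end of the path at B3LYP-D3(BJ)/def2-SVP in the gas phase. The blind forecast of 45.0 kcal/mol for the barrier in electronic energy above the minimum at the reactant end of the path at B3LYP-D3(BJ)/def2-SVP in the gas phase lies 11.5 kcal/mol under the calculated value.

Do the bonds change together or one after the other? Along the path C7-H7 and C3-H7 change together. As to the shape of the path, the blind forecast that the path would run in two stages does not hold: the path runs in one stage. The saddle point allows one comparison of C7-H7 and O1-H6: at the transition state, O1-H6 is less advanced than C7-H7. The blind forecast that C7-H7 would change before O1-H6 along the path has the numbers leaning in its favour: they put C7-H7 ahead, though not by enough on every measure for a firm call.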